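At the reactant end of the path, the atoms stand as on the left of this drawing: `N#C[C-:6]([N+:9](c1ccccc1)=[CH2:3])[C:1](C1CC1)=[O:2]>>N#C[C:6]1=[C:1](C2CC2)[O:2][CH2:3][N:9]1c1ccccc1`. The step drawn here, read from left to right, is a ring closure of an acyl azomethine ylide to a 4-oxazoline. Reading the left side atom by atom, C6 carries a formal negative charge and is bonded to three neighbours: the carbon of the cyano group, N9 and C1. N9 carries a formal positive charge; it bears the phenyl group and is joined to the methylene carbon C3 by a double bond. C1 bears the cyclopropyl group and is joined to O2 by a double bond. The chain C3, N9, C6, C1, O2 thus has one end at carbon and one end at oxygen, and these two ends are unbonded in the reactant. The right side shows what must happen. C3-O2 forms, the one new bond of the drawing, and no bond breaks. N9-C3 drops to a single bond, C1-O2 drops to a single bond, and C6-C1 rises to a double bond. The product carries no formal charges. Its ring has five members: one oxygen, one nitrogen and three carbons. The cyano, phenyl and cyclopropyl groups stay on the atoms that held them. What remains open is the energy along the path and the distance between C3 and O2 on the way. For the numbers that follow, here the level is B3LYP-D3(BJ)/def2-SVP in the gas phase, energies are told in electronic energy and a barrier is measured from the minimum at the reactant end of the path, save where something else is named. By bond order is meant the Wiberg bond order in the IAO basis, by charge the IAO charge. Along the path the bonds change in one stage. Where does the transition state lie? The transition state is reached at 52% of the stretch of the path in which the bonds change. How far apart do C3 and O2 stand around the transition state? At 50% of the stretch of the path in which the bonds change, the electronic energy at B3LYP-D3(BJ)/def2-SVP in the gas phase is 6.6 kcal/mol above the minimum at the reactant end of the path, with C3-O2 at 2.05 Å (bond order 0.35). How high is the barrier of the step? The calculation assigns the step a barrier of 6.6 kcal/mol above the minimum at the reactant end of the path, in electronic energy at B3LYP-D3(BJ)/def2-SVP in the gas phase. Beside it stands a barrier of 5.2 kcal/mol above the minimum at the reactant end of the path, in electronic energy at ωB97M-V/def2-TZVP//B3LYP-D3(BJ)/def2-SVP in the gas phase. How far has the bond change come at the transition state? Judged by how far the bond change has come at the transition state, 33% (under 40% early, over 60% late), the transition state is early; the per cent of the stretch says where it lies on the way, which is another measure. Where on the stretch does C3-O2 reach half of its change? C3-O2 reaches half of its change at 64% of the stretch of the path in which the bonds change. The bond to look at next is again C3-O2. At 77% of the stretch of the path in which the bonds change, the electronic energy at B3LYP-D3(BJ)/def2-SVP in the gas phase is 2.9 kcal/mol above the minimum at the reactant end of the path, with C3-O2 at 1.73 Å (bond order 0.66). From the point at 77% of that stretch the energy has 9.4 kcal/mol yet to fall to the minimum at the product end of the path. The step as drawn carries a reaction energy of -6.5 kcal/mol between the minima at the two ends of the path, in electronic energy at B3LYP-D3(BJ)/def2-SVP in the gas phase.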